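`CCC[CH:4]1[CH2:3][O:2][CH2:6]1`

Bonds to keep track of: C4-C3, O2-C6, C4-C6 and C3-O2, all in `CCC[CH:4]1[CH2:3][O:2][CH2:6]1>>CCC[CH:4]=[CH2:6].[O:2]=[CH2:3]`. The steps classed with this one are steps that start from one molecule, taken from two public data sets and computed anew; they share one pattern of bonds with it: a carbon-carbon bond breaks, a carbon-oxygen bond breaks, a carbon-carbon single bond becomes a double bond and a carbon-oxygen single bond becomes a double bond. For the class it counts which bonds change and which of them share an atom, nothing else in the molecule; no member has more than 9 non-hydrogen atoms.

The reactant is a saturated four-membered ring, an oxetane, made of O2, C3, C4 and C6. O2 is the one heteroatom in the ring and links the two methylene carbons, C3 and C6. Both of these are bonded to C4, the ring carbon not bonded to O2. C4 carries one hydrogen and a straight propyl chain, the one substituent on the ring, while C3 and C6 carry two hydrogens each. Note for later: the two carbon-oxygen bonds are alike as drawn, and so are the two bonds from C4 to the methylene carbons; the labels just pick out one of each.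

In this step C4-C3 breaks and O2-C6 breaks, and the ring is lost, leaving two molecules. C4-C6 rises to a double bond, which gives a terminal alkene of five carbons, with C4 bearing the propyl chain and a hydrogen and C6 as the methylene end. C3-O2 rises to a double bond as well, which gives formaldehyde, with O2 now terminal and C3 holding its two hydrogens.

Both barriers are electronic energies in the gas phase, counted from the minimum at the reactant end of the path, on geometries from B3LYP-D3(BJ)/def2-SVP. Between B3LYP-D3(BJ)/def2-SVP and ωB97M-V/def2-TZVP this step's barrier moves by +1.8 kcal/mol: from 68.5 kcal/mol to 70.3 kcal/mol. For that change the class's median is +3.8 kcal/mol over 99 steps computed alike; eight of ten lie between +1.7 kcal/mol and +5.4 kcal/mol; this step lies inside that span. What carries over to a next step computed alike is the barrier at B3LYP-D3(BJ)/def2-SVP plus the class's median, with an allowance of 2.1 kcal/mol, as an estimate of the barrier at ωB97M-V/def2-TZVP: it held in eight of ten or more of these steps. If nothing is added, this step's barrier at B3LYP-D3(BJ)/def2-SVP is 1.8 kcal/mol off the one at ωB97M-V/def2-TZVP; adding the median gives 72.3 kcal/mol and leaves 2.0 kcal/mol: within the allowance; for this one step adding the median widens the miss. This step is one of the 99 steps counted.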